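`CC(C)(C)/[CH:8]=[CH:3]/[CH2:2][B:7]1OCCO1`

A tert-butyl group sits on C8 and a boron atom held in a ring sits on C2, at the two ends of the three-carbon chain in `CC(C)(C)/[CH:8]=[CH:3]/[CH2:2][B:7]1OCCO1>>CC(C)(C)[C@H:8]([CH:3]=[CH2:2])[B:7]1OCCO1`. As drawn, from left to right, this step is a 1,3-borotropic shift of an allylboron compound. The reactant has an open chain of three carbons, C2, C3 and C8, with its double bond between C3 and C8. C2 is a methylene carbon, bonded to C3 and to B7. C3 stands in the middle of the chain and bears one hydrogen. C8 bears one hydrogen and the tert-butyl group. The double bond is drawn trans: the tert-butyl group and C2 lie on opposite sides of it. Boron B7 has three bonds, one to C2 and two to oxygen. These two oxygens belong to a five-membered ring made up of B7, the two oxygens and two methylene carbons, and this ring is drawn unchanged on both sides of the arrow. The reactant as drawn holds no stereocentre. Four bonds change between the two structures. B7-C8 forms and B7-C2 breaks. C2-C3 rises to a double bond, and C3-C8 drops to a single bond. The product ends in a vinyl group, with C2 as its methylene end, and C8 is a stereocentre, drawn with one configuration, bearing a hydrogen, the tert-butyl group, B7 and C3. The geometries come from B3LYP-D3(BJ)/def2-SVP; the barriers, electronic energies in the gas phase, count from the reactant at its lowest located minimum. The barrier of this step: 41.4 kcal/mol at B3LYP-D3(BJ)/def2-SVP; 44.3 kcal/mol at B3LYP-D3(BJ)/def2-TZVP; the move, +2.9 kcal/mol. The 131 steps of its class computed alike show +2.1 kcal/mol in the median for that change, eight of ten between +1.6 kcal/mol and +3.0 kcal/mol: this step lies inside that span. A next step of this class computed alike: its barrier at B3LYP-D3(BJ)/def2-SVP plus the class's median, give or take 0.9 kcal/mol, is what to expect at B3LYP-D3(BJ)/def2-TZVP: it held in eight of ten or more of these steps. This step's own sum, 43.5 kcal/mol, misses its barrier at B3LYP-D3(BJ)/def2-TZVP by 0.8 kcal/mol: within the allowance; without the median added the miss is 2.9 kcal/mol; this step is one of the 131 steps counted.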